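Look at the two molecules on the board: `C[CH:8]=[N+:7]=[N-:9]` and `CC/[CH:1]=[CH:2]/C`. On the diazo side, C8 carries a methyl group and one hydrogen, and N7 links it to the terminal nitrogen N9. On the alkene side, C1 carries an ethyl group, C2 carries a methyl group, and each also has one hydrogen. What can these two partners do? Two new bonds form between them and a five-membered ring closes, and you have two ways to pair the ends.

One pairing joins C8 to C2 and N9 to C1: `C[CH:8]=[N+:7]=[N-:9].CC/[CH:1]=[CH:2]/C>>CC[C@@H:1]1[N:9]=[N:7][C@@H:8](C)[C@H:2]1C`. Paths 1 and 2 go this way: path 1 leads to `CC[C@@H:1]1[N:9]=[N:7][C@@H:8](C)[C@H:2]1C` and path 2 leads to `CC[C@H:1]1[N:9]=[N:7][C@@H:8](C)[C@@H:2]1C`. The other pairing joins C8 to C1 and N9 to C2: `C[CH:8]=[N+:7]=[N-:9].CC/[CH:1]=[CH:2]/C>>CC[C@@H:1]1[C@@H:8](C)[N:7]=[N:9][C@H:2]1C`. Paths 3 and 4 go this way: path 3 leads to `CC[CH:1]1[C@H:8](C)[N:7]=[N:9][C@H:2]1C` and path 4 leads to `CC[C@H:1]1[C@H:2](C)[N:9]=[N:7][C@@H:8]1C`. In all four, C8-N7 drops to a single bond, and C1-C2 drops to a single bond as well. Within each pairing the bonds are the same, and you tell the two paths apart by the configuration drawn at the ring carbons.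

So what might you anticipate from the drawings alone? The forecaster reasoned that the methyl group would make C8 the larger end of the dipole and leave N9 the small one. It thought that bringing C8 to the methyl-bearing C2 and N9 to the ethyl-bearing C1 should be slightly favoured, and that paths 1 and 2 would then lie below paths 3 and 4. The forecaster reasoned that path 2 would put the methyl on C8 opposite the methyl on C2 and path 1 would put them on the same side. It reasoned that path 4 would put that methyl opposite the ethyl on C1 and path 3 would put them on the same side. The forecaster argued that the opposite arrangement should avoid an eclipsing interaction at the forming bond, and it judged that this should outweigh the smaller effect of the pairing. The forecaster expected that the barriers would rise from path 2 through path 4 and path 1 to path 3.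

Unless something else is named, barriers are counted from the separated molecules and given in electronic energy, in the gas phase, at ωB97M-V/def2-TZVP//B3LYP-D3(BJ)/def2-SVP. The blind forecast that the barriers would rise in the order path 2, path 4, path 1 and path 3 stays open: the calculation does not settle it: in rising order of the barrier in electronic energy above the separated molecules at ωB97M-V/def2-TZVP//B3LYP-D3(BJ)/def2-SVP in the gas phase: path 4, 16.0 kcal/mol, and path 2, 16.1 kcal/mol, and path 3, 16.8 kcal/mol, and path 1, 16.9 kcal/mol, about the same.

Now to the transition states themselves, where the reacting atoms form a ring of five atoms. By bond order is meant the Wiberg bond order in the IAO basis, at B3LYP-D3(BJ)/def2-SVP. With that measure in hand, how far have the new bonds come? The transition state is early in all four paths.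

Take path 1: C8-C2 has covered 35% of the way to its product bond order at the transition state of path 1, and N9-C1 has covered 31% of the way to its product bond order. At the transition state of path 1, C8-C2 and N9-C1 are about equally far along, with a synchronicity of 0.94 at the transition state of path 1. Turn to path 2: C8-C2 has covered 34% of the way to its product bond order at the transition state of path 2, and N9-C1 has covered 29% of the way to its product bond order. Path 2 shows a synchronicity of 0.92 at the transition state of path 2.

Now the other pairing. On path 4, C8-C1 has covered 34% of the way to its product bond order at the transition state of path 4, and N9-C2 has covered 29% of the way to its product bond order. Path 4 shows a synchronicity of 0.91 at the transition state of path 4. On path 3, C8-C1 has covered 35% of the way to its product bond order at the transition state of path 3, and N9-C2 has covered 31% of the way to its product bond order. C8-C1 and N9-C2 are about equally far along at the transition state of path 3, with a synchronicity of 0.93 at the transition state of path 3.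

What about the far end of each path, the finished ring? Path 1 has a reaction energy on path 1 of -41.0 kcal/mol in electronic energy between the separate, relaxed molecules of the two sides at ωB97M-V/def2-TZVP//B3LYP-D3(BJ)/def2-SVP in the gas phase. Path 2 has a reaction energy on path 2 of -42.3 kcal/mol in electronic energy between the separate, relaxed molecules of the two sides at ωB97M-V/def2-TZVP//B3LYP-D3(BJ)/def2-SVP in the gas phase. Path 4 has a reaction energy on path 4 of -42.0 kcal/mol in electronic energy between the separate, relaxed molecules of the two sides at ωB97M-V/def2-TZVP//B3LYP-D3(BJ)/def2-SVP in the gas phase. Path 3 has a reaction energy on path 3 of -40.9 kcal/mol in electronic energy between the separate, relaxed molecules of the two sides at ωB97M-V/def2-TZVP//B3LYP-D3(BJ)/def2-SVP in the gas phase.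

Here is a second set of barriers for you to read beside the ones you have seen. Path 1 shows a barrier of 13.2 kcal/mol in electronic energy above the separated molecules at B3LYP-D3(BJ)/def2-SVP in the gas phase on path 1. Path 2 shows a barrier of 12.6 kcal/mol in electronic energy above the separated molecules at B3LYP-D3(BJ)/def2-SVP in the gas phase on path 2. Path 4 shows a barrier of 12.4 kcal/mol in electronic energy above the separated molecules at B3LYP-D3(BJ)/def2-SVP in the gas phase on path 4. Path 3 shows a barrier of 13.1 kcal/mol in electronic energy above the separated molecules at B3LYP-D3(BJ)/def2-SVP in the gas phase on path 3.

Which gaps separate the paths, then? The barrier in electronic energy above the separated molecules at ωB97M-V/def2-TZVP//B3LYP-D3(BJ)/def2-SVP in the gas phase of path 4 and that of path 1 lie 0.9 kcal/mol apart, which counts as about the same. The barrier in electronic energy above the separated molecules at ωB97M-V/def2-TZVP//B3LYP-D3(BJ)/def2-SVP in the gas phase of path 3 and that of path 4 lie 0.8 kcal/mol apart, which counts as about the same. Across the four paths the calculation comes to a range of 0.9 kcal/mol between the lowest and the highest value of the barrier in electronic energy above the separated molecules at ωB97M-V/def2-TZVP//B3LYP-D3(BJ)/def2-SVP in the gas phase in the series. Finally, look at paths 4 and 2: the barrier in electronic energy above the separated molecules at ωB97M-V/def2-TZVP//B3LYP-D3(BJ)/def2-SVP in the gas phase of path 4 and that of path 2 lie 0.1 kcal/mol apart, which counts as about the same. Path 4 and path 2 lie too close to name a winner.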